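The forecaster could see the structures, the bonds that change, the level and the medium. It could see no number of the calculation. I begin where it began, with the step as drawn: `c1c(ccc(c1C)-c1[n+](ccc2c1nccc2-c1c(cc(F)cc1)F)[O-:6])[O-].c1c(F)ccc([CH2:1][Br:4])c1>>c1cc(F)ccc1[CH2:1][O:6][n+]1c(-c2ccc(cc2C)[O-])c2nccc(-c3c(cc(F)cc3)F)c2cc1.[Br-:4]`

The change drawn is a displacement of halide from an alkyl halide by an anion.

I read the drawing slowly. The core of the substrate is two fused six-membered rings, with one nitrogen in each. One of those nitrogens carries a formal positive charge, and O6 is bonded to it with a formal negative charge. A second oxygen with a formal negative charge sits on the methyl-bearing ring. The other aryl ring of the substrate bears two fluorines. In the fluorobenzyl bromide, C1 carries Br4 and a ring with one fluorine. I count the changes. One bond forms, O6-C1. One bond breaks, C1-Br4.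

Now the forecaster's reasoning. The forecaster pictured O6 attacking C1 from the side opposite Br4. The forecaster reasoned that a neutral attacker would have to create separated charges. It reasoned that this anionic system should mainly move charge onto bromide. It judged O6 a good nucleophile that should be less potent than a localised anion. The forecaster thought the benzylic position should stabilise the transition state. It assumed the neighbouring aryl group would cost some approach energy. It reasoned that contacts between the benzylic hydrogens and the anionic oxygen would raise the barrier. The forecaster reasoned that bromide would be a good leaving group. It guessed one value for the barrier and one length for each changing bond at the transition state.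

That is the whole forecast. I turn to the calculation.

The neural network potential OrbMol v2 produced both energies and geometries.

The zero is the two partners' complex, in gas-phase electronic energy, where nothing else is named.

How high is the step? The calculation puts it at a barrier of 16.5 kcal/mol. A single starting conformer stands behind the barrier.

The blind guess of 14.0 kcal/mol for the barrier lies 2.5 kcal/mol under the calculated value.

I commit to that height and move to the geometry.

GFN2-xTB yielded both the charges and the Wiberg bond orders.

I start with the bond that breaks. The computation finds C1-Br4 measuring 1.97 Å in the path's first minimum. Next stands a bond order of 0.47 for C1-Br4 at the saddle point, with C1-Br4 of length 2.50 Å at the transition state.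

The forecast of 2.40 Å for C1-Br4 is 0.10 Å shorter than the calculated value.

One bond remains, the one that forms. The computed structures show O6-C1 at 1.47 Å at the product end. Beside that I set a bond order of 0.30 for O6-C1 in the transition state, with O6-C1 measuring 2.04 Å in the transition state.

The forecast of 2.00 Å for O6-C1 is 0.04 Å shorter than the calculated value. The potential mimics ωB97M-V with def2-TZVPD.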